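The reactant `[CH2:5]=[CH:4][C-:6](OC)[N+:3](=[CH2:7])C` is drawn with a formal negative charge on C6 and a formal positive charge on N3, and these two atoms are directly bonded. C6 carries a methoxy group and a vinyl group, whose inner carbon is C4 and whose methylene end is C5. N3 carries a methyl group and, through a double bond, a second methylene end, C7. The whole change is `CO[C-:6]([CH:4]=[CH2:5])[N+:3](C)=[CH2:7]>>CO[C:6]1=[CH:4][CH2:5][CH2:7][N:3]1C`. C7-C5 forms and closes a ring through N3, C6, C4, C5 and C7. C6-C4 rises to a double bond, C4-C5 drops to a single bond, and N3-C7 drops to a single bond. The methoxy group stays on C6, and the methyl group stays on N3. The step drawn here, read from left to right, is a 1,5-electrocyclisation of a C-vinyl azomethine ylide.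

One saddle point can be quoted with several barriers, all correct. How high is the climb to this ring closure? How far does that figure move when the energy method changes, and how far when the surrounding medium changes?

To fix a reference for these questions, barriers are counted from the reactant at its lowest located minimum; unless something else is named they are given in electronic energy, in the gas phase, at ωB97M-V/def2-TZVP//B3LYP-D3(BJ)/def2-SVP. The saddle point on the way to the C7-C5 bond has a barrier in electronic energy above the reactant at its lowest located minimum at ωB97M-V/def2-TZVP//B3LYP-D3(BJ)/def2-SVP in the gas phase that comes to 8.8 kcal/mol.

The structures can stay in place while the energy method changes. On the geometries optimised at B3LYP-D3(BJ)/def2-SVP, the saddle point's and those of the minima on both sides, the barrier in electronic energy above the reactant at its lowest located minimum in the gas phase comes to 10.0 kcal/mol at B3LYP-D3(BJ)/def2-SVP, 9.9 kcal/mol at B3LYP-D3(BJ)/6-31G(d), 9.8 kcal/mol at M06-2X/6-31G(d) and 8.8 kcal/mol at ωB97M-V/def2-TZVP. Two of these figures can be set against the value from the geometry's own method. Taking the first of them, in electronic energy in the gas phase, the change from B3LYP-D3(BJ)/def2-SVP to B3LYP-D3(BJ)/6-31G(d)//B3LYP-D3(BJ)/def2-SVP moves the barrier, counted from the reactant at its lowest located minimum, by 0.1 kcal/mol, which counts as about the same. The next comparison has the same form: in electronic energy in the gas phase, the change from B3LYP-D3(BJ)/def2-SVP to M06-2X/6-31G(d)//B3LYP-D3(BJ)/def2-SVP moves the barrier, counted from the reactant at its lowest located minimum, by 0.2 kcal/mol, which counts as about the same.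

The medium is the last variable to examine. Going from the gas phase to a conductor-like polarizable continuum model of acetonitrile at B3LYP-D3(BJ)/def2-SVP, in electronic energy, moves the barrier, counted from the reactant at its lowest located minimum, by 1.0 kcal/mol, which counts as about the same. The second acetonitrile model gives a further comparison: going from the gas phase to the SMD (solvation model based on density) continuum model of acetonitrile at B3LYP-D3(BJ)/def2-SVP, in electronic energy, moves the barrier, counted from the reactant at its lowest located minimum, by 0.4 kcal/mol, which counts as about the same. Two further comparisons remain. Going from the gas phase to a conductor-like polarizable continuum model of toluene at B3LYP-D3(BJ)/def2-SVP, in electronic energy, moves the barrier, counted from the reactant at its lowest located minimum, by 0.5 kcal/mol, which counts as about the same. The second toluene model completes the series: going from the gas phase to the SMD (solvation model based on density) continuum model of toluene at B3LYP-D3(BJ)/def2-SVP, in electronic energy, moves the barrier, counted from the reactant at its lowest located minimum, by 0.1 kcal/mol, which counts as about the same.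

The path ends in the five-membered ring `COC1=CCCN1C`. The step has a reaction energy of -45.9 kcal/mol in electronic energy between the minima at the two ends of the path at B3LYP-D3(BJ)/def2-SVP in the gas phase. The closure shows a reaction energy of -53.8 kcal/mol in electronic energy between the minima at the two ends of the path at ωB97M-V/def2-TZVP//B3LYP-D3(BJ)/def2-SVP in the gas phase.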